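The bonds that have to be made and broken are named by the labels on the reacting atoms of the reaction as drawn: `C[C:9]#[N+:2][O-:3].CO[C@@H](C)[CH:5]=[O:8]>>CO[C@@H](C)[C@H:5]1[O:3][N:2]=[C:9](C)[O:8]1`. As drawn, from left to right, this step is a 1,3-dipolar cycloaddition of a nitrile oxide to a carbonyl group. The bonds to be made are C9-O8 and O3-C5, and neither exists in the reactants. As drawn, no pair of bonded atoms loses its connection: the bonds to be broken are single components of multiple bonds. The nitrile oxide `C[C:9]#[N+:2][O-:3]` is a chain of four heavy atoms: a methyl group on C9, C9 triply bonded to N2, and N2 singly bonded to O3. N2 carries the formal positive charge and O3 the formal negative charge. The second reactant, `CO[C@@H](C)[CH:5]=[O:8]`, is an aldehyde. Its carbonyl carbon C5 bears one hydrogen and is doubly bonded to O8. The carbon next to C5 is a stereocentre carrying a methoxy group, a methyl group and a hydrogen; it stands outside the reacting atoms and keeps all its bonds. C9 forms its new bond to O8, and O3 forms its new bond to C5, so each end of the nitrile oxide meets a different atom of the carbonyl group. C9-N2 drops to a double bond, and O8-C5 drops to a single bond. The product `CO[C@@H](C)[C@H:5]1[O:3][N:2]=[C:9](C)[O:8]1` is uncharged as drawn and has a new ring of five atoms: C5, O3, N2, C9 and O8. In it, C9 bears the methyl group, and C5 keeps its hydrogen and the side chain and is a new stereocentre. Gas phase, electronic energies, barriers from the separated molecules; the geometries come from B3LYP-D3(BJ)/def2-SVP. This step's barrier reads 12.8 kcal/mol at M06-2X/def2-TZVP and 9.6 kcal/mol at ωB97M-V/def2-TZVP, a move by -3.2 kcal/mol. Among the 42 steps of its class computed alike the median move is -3.3 kcal/mol; between -3.6 kcal/mol and -2.8 kcal/mol lie eight of ten: this step lies inside that span. For a next step of this class computed alike: add the class's median to the barrier at M06-2X/def2-TZVP and allow for 0.5 kcal/mol: in eight of ten or more of these steps the sum lay that near the barrier at ωB97M-V/def2-TZVP. For this step the sum is 9.5 kcal/mol and the barrier at ωB97M-V/def2-TZVP 9.6 kcal/mol: 0.1 kcal/mol apart, within the allowance; taken as it is, the barrier at M06-2X/def2-TZVP misses that at ωB97M-V/def2-TZVP by 3.2 kcal/mol; this step is one of the 42 steps counted.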